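Start with what the drawing gives you: `Br[C:8]([CH:9]=[CH2:2])=[CH2:7].N#Cc1cccc([CH:6]=[O:1])c1>>N#Cc1cccc([C@H:6]2[CH2:2][CH:9]=[C:8](Br)[CH2:7][O:1]2)c1`. On the left you see a diene with a bromine on C8, and C8 is bonded to C7, one of the two carbons that take a new bond. C8 itself takes no new bond, so the halogen stands next to a reacting atom. The partner `N#Cc1cccc([CH:6]=[O:1])c1` carries a cyano group on the aryl ring attached to C6. What changes along the way? C2-C6 forms and C7-O1 forms, and the ring drawn in the product has six atoms. C6-O1 drops to a single bond, C2-C9 drops to a single bond, C8-C7 drops to a single bond, and C9-C8 rises to a double bond. The second member, `[CH2:2]=[CH:9][C:8](=[CH2:7])F`, has fluorine at that same position on C8, and the aldehyde stays as it is.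

What does this one change do to the barrier? The forecaster reasoned that the cyano group would make the carbonyl a good acceptor. It reasoned that the electron supply of the diene would then govern the rate. It thought that fluorine would withdraw strongly through the sigma framework, and that its lone pair would do little to offset this. Bromine should withdraw less and should accommodate partial charge at C8 and C7 more readily. The forecaster expected the bromo member to have the lower barrier, and it guessed a size for the gap between the two.

The setting, unless another is named: electronic energy, ωB97M-V/def2-TZVP//B3LYP-D3(BJ)/def2-SVP, the gas phase, with a barrier measured from the separated molecules. Each member's transition state is the exo one; the endo paths are not compared here. The blind forecast that the bromo member would have the lower barrier holds: the barrier in electronic energy above the separated molecules at ωB97M-V/def2-TZVP//B3LYP-D3(BJ)/def2-SVP in the gas phase for the fluoro member, 29.7 kcal/mol, is higher than that for the bromo member, 27.3 kcal/mol. On the size of the gap, the blind forecast of 1.5 kcal/mol for the gap by which the bromo member would lie below the other, both barriers taken in electronic energy above the separated molecules at ωB97M-V/def2-TZVP//B3LYP-D3(BJ)/def2-SVP in the gas phase, came out 0.9 kcal/mol too small, which counts as a hit. In the calculation, the barrier in electronic energy above the separated molecules at ωB97M-V/def2-TZVP//B3LYP-D3(BJ)/def2-SVP in the gas phase of the fluoro member lies 2.4 kcal/mol above that of the bromo member.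

Now look at the two transition states. For the bonds, by bond order is meant the Wiberg bond order in the IAO basis, at B3LYP-D3(BJ)/def2-SVP. Take C7-O1, the new bond at the carbon next to C8, and then go on to C2-C6 at the other end of the diene. How far has each come? At the transition state of the bromo member, C7-O1 and C2-C6 are about equally far along. At the transition state of the fluoro member, C2-C6 and C7-O1 are about equally far along. And if you set the two members side by side? The two members are about the same in the C2-C6 distance, the C7-O1 distance, the share of its change in bond order that C2-C6 has made and the share of its change in bond order that C7-O1 has made, all at the transition state. Where on the path does the saddle point sit? The transition state is central in both members.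

Where does the step end? You reach the rings `N#Cc1cccc([C@H]2CC=C(Br)CO2)c1` and `N#Cc1cccc([C@H]2CC=C(F)CO2)c1`. The reaction energy in electronic energy between the separate, relaxed molecules of the two sides at ωB97M-V/def2-TZVP//B3LYP-D3(BJ)/def2-SVP in the gas phase for the bromo member, -26.4 kcal/mol, is lower than that for the fluoro member, -24.0 kcal/mol.

Finally, here are the same two barriers at the level used for the geometries, for you to set beside the gap above: the barrier in electronic energy above the separated molecules at B3LYP-D3(BJ)/def2-SVP in the gas phase for the bromo member, 21.9 kcal/mol, is lower than that for the fluoro member, 24.1 kcal/mol.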